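Start with the groups on and next to the reacting atoms, as you see them drawn here: `OC1C[N:6]([CH3:7])[CH2:3]1>>O[C@H]1C[N+:6]([CH2-:7])=[CH:3]1.[H][H]`. The steps classed with this one are steps that start from one molecule, taken from two public data sets and computed anew; they share one pattern of bonds with it: a hydrogen-hydrogen bond forms, two carbon-hydrogen bonds break and a carbon-nitrogen single bond becomes a double bond. The class takes in which changing bonds share an atom and leaves out all else in a structure; in size the members go up to 7 non-hydrogen atoms. What do you have on the left? One molecule, an azetidine: a four-membered ring of N6, C3 and two further carbons. N6 carries a methyl group; C7 is its carbon, and H7 is one of its three hydrogens. C3 is a ring methylene bonded to N6, and H3 is one of its two hydrogens. Next to C3 stands the ring carbon with the hydroxyl group, and a second ring methylene joins that carbon to N6. Where do the two reacting hydrogens sit? On the two carbons attached to N6, one carbon outside the ring and the other in it. Which bonds change? C7-H7 breaks, C3-H3 breaks, H7-H3 forms, and N6-C3 rises to a double bond. At the saddle point the reacting atoms H7, H3, C3, N6 and C7 form a ring of five atoms. And on the right? Two molecules: the hydrogen molecule, made of H7 and H3, and an azomethine ylide. In the ylide N6 bears a positive formal charge, C7 is a methylene carbon with a negative formal charge, and C3 has one hydrogen. The two barriers are taken from the minimum at the reactant end of the path; one level serves throughout, B3LYP-D3(BJ)/def2-SVP, for geometries and harmonic frequencies too; free energies are for an ideal gas at 1 atm, 298.15 K; in this class one molecule passes through the saddle point. To reach a free energy of activation the electronic barrier is corrected for zero-point energy, for thermal enthalpy and, through minus the temperature times its change, for entropy. This step's barrier: 65.8 kcal/mol in electronic energy, 60.8 kcal/mol in free energy; the correction is -5.0 kcal/mol. Among 40 steps of this class the correction runs from -6.7 kcal/mol to -4.6 kcal/mol in four cases of five, with -5.8 kcal/mol as its median; the step told here lies inside that range. With 5.8 kcal/mol taken off, the electronic barrier met the barrier in free energy within 1.2 kcal/mol in at least four of five counted steps; the same serves for a further step of the class. For this step the median correction gives 60.0 kcal/mol, the computed barrier 60.8 kcal/mol: a gap of 0.8 kcal/mol, inside the margin.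

How often such an estimate holds was counted on some computed cases of the class; for further cases it may hold less often.

With the geometries unchanged, a better level, ωB97M-V/def2-TZVP, gives this step an electronic barrier of 72.8 kcal/mol.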